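`O=[N+]([O-])c1ccc([C:1]#[N+:2][CH-:6][C:7](C(F)(F)F)=[CH2:8])cc1`

How high is the barrier for each group tried at one position of a single reaction, and which other quantity changes along with it?

The position that varies is C1, and six groups are tried there: 4-nitrophenyl, 4-(methoxycarbonyl)phenyl, pentafluorophenyl, 4-methoxyphenyl, 4-acetylphenyl and 3-nitrophenyl. Each is bound to C1 through a ring carbon. For the 4-nitrophenyl member the reaction is drawn as `O=[N+]([O-])c1ccc([C:1]#[N+:2][CH-:6][C:7](C(F)(F)F)=[CH2:8])cc1>>O=[N+]([O-])c1ccc([C:1]2=[N:2][CH:6]=[C:7](C(F)(F)F)[CH2:8]2)cc1`. In the reactant, C1 is triple-bonded to N2, N2 bears a positive formal charge and C6 a negative one. C7 carries the trifluoromethyl group and a double bond to the methylene end, C8.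

Every member is drawn with the same changes. C1-C8 forms, and that is the one new bond. C6-C7 rises to a double bond, C7-C8 drops to a single bond, and C1-N2 goes from triple to double as drawn. N2 and C6 carry no formal charge in the product. The product `O=[N+]([O-])c1ccc(C2=NC=C(C(F)(F)F)C2)cc1` holds a five-membered ring with four carbons and one nitrogen.

What differs sits on C1 alone, directly on the atom that takes up the new bond. The chain from N2 through C6 and C7 to C8 is drawn alike throughout, trifluoromethyl group included. Four members carry a single group para to C1: the nitro group, the methoxycarbonyl group, the methoxy group, as in `[CH2:8]=[C:7]([CH-:6][N+:2]#[C:1]c1ccc(OC)cc1)C(F)(F)F`, and the acetyl group. The 3-nitrophenyl member `[CH2:8]=[C:7]([CH-:6][N+:2]#[C:1]c1cccc([N+](=O)[O-])c1)C(F)(F)F` has its nitro group meta to C1. The pentafluorophenyl member `[CH2:8]=[C:7]([CH-:6][N+:2]#[C:1]c1c(F)c(F)c(F)c(F)c1F)C(F)(F)F` has fluorine on all five free ring positions, two of them ortho to C1.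

The next question is how high the barrier stands in each member. For what comes, the setting, unless another is named: electronic energy, ωB97M-V/def2-TZVP//B3LYP-D3(BJ)/def2-SVP, the gas phase, with a barrier measured from the minimum at the reactant end of the path. Taking the members in pairs, the barrier in electronic energy above the minimum at the reactant end of the path at ωB97M-V/def2-TZVP//B3LYP-D3(BJ)/def2-SVP in the gas phase for the 4-nitrophenyl member, 8.3 kcal/mol, is lower than that for the 4-(methoxycarbonyl)phenyl member, 9.7 kcal/mol. The pentafluorophenyl member goes beside the 4-methoxyphenyl member: the barrier in electronic energy above the minimum at the reactant end of the path at ωB97M-V/def2-TZVP//B3LYP-D3(BJ)/def2-SVP in the gas phase for the 4-methoxyphenyl member, 9.2 kcal/mol, is lower than that for the pentafluorophenyl member, 10.5 kcal/mol. The remaining pair is the 4-acetylphenyl and 3-nitrophenyl members, where the barrier in electronic energy above the minimum at the reactant end of the path at ωB97M-V/def2-TZVP//B3LYP-D3(BJ)/def2-SVP in the gas phase for the 4-acetylphenyl member, 9.6 kcal/mol, and that for the 3-nitrophenyl member, 9.8 kcal/mol, are about the same. Across the six, the calculation finds a range of 2.2 kcal/mol between the lowest and the highest value of the barrier in electronic energy above the minimum at the reactant end of the path at ωB97M-V/def2-TZVP//B3LYP-D3(BJ)/def2-SVP in the gas phase in the series.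

Where on the path does the saddle point stand? Here the bond orders are of Wiberg's kind, in the IAO basis, at B3LYP-D3(BJ)/def2-SVP. In this series, the transition state is early in all six members. For two members with very different rings on C1, C1-C8 stands at 25% of its change in bond order at the transition state of the 4-nitrophenyl member, and C1-C8 stands at 25% of its change in bond order at the transition state of the pentafluorophenyl member. The optimised structures of those two have C1-C8 at 2.46 Å at the transition state of the 4-nitrophenyl member and C1-C8 at 2.44 Å at the transition state of the pentafluorophenyl member.

The next quantity is the energy between the two ends of the path. In rising order of the reaction energy in electronic energy between the minima at the two ends of the path at ωB97M-V/def2-TZVP//B3LYP-D3(BJ)/def2-SVP in the gas phase: the 4-nitrophenyl member, -54.6 kcal/mol; the 3-nitrophenyl member, -53.1 kcal/mol, and the 4-acetylphenyl member, -52.7 kcal/mol, and the 4-(methoxycarbonyl)phenyl member, -52.6 kcal/mol, about the same; the 4-methoxyphenyl member, -51.4 kcal/mol; the pentafluorophenyl member, -49.8 kcal/mol. Does the reaction energy go along with the barrier here? Among the six members, in every pair that differs in both, the lower barrier in electronic energy above the minimum at the reactant end of the path at ωB97M-V/def2-TZVP//B3LYP-D3(BJ)/def2-SVP in the gas phase goes with the lower reaction energy between the minima at the two ends of the path.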